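`C[Si](C)(C)C[n:8]1[n:4][c:5](C)[o:6][c:3]1=O>>C[Si](C)(C)C[N-:8][N+:4]#[C:5]C.O=[C:3]=[O:6]`

`C[c:5]1[n:4][n:8](-c2cccnc2)[c:3](=O)[o:6]1>>C[C:5]#[N+:4][N-:8]c1cccnc1.O=[C:3]=[O:6]`

The two reactions drawn here belong to one class: read from left to right, each is a loss of carbon dioxide from a 1,3,4-oxadiazol-2(3H)-one to a nitrile imine.

Both the (trimethylsilyl)methyl member and the 3-pyridyl member start from the same ring of five atoms, N8, N4, C5, O6 and C3, joined in that sequence, with C3 also bonded to N8. C3 carries an exocyclic carbonyl oxygen, C5 carries a methyl group, and a double bond joins C5 to N4. In each reaction two ring bonds break, C5-O6 and N8-C3, and none forms. C3-O6 rises to a double bond, and C5-N4, a double bond in the ring, is drawn as a triple bond in the product. C3, O6 and the exocyclic oxygen make up the carbon dioxide. The remaining atoms make up an open chain: the methyl-bearing C5, then N4 with a formal positive charge, then N8 with a formal negative charge. The one group that is changed stands on N8, an atom of the breaking N8-C3 bond, and it remains on N8 in the product. In the (trimethylsilyl)methyl member, N8 bears a methylene carbon, which bears a silicon atom with three methyl groups. In the 3-pyridyl member, N8 is bonded directly to a carbon of a six-membered ring of five carbons and one nitrogen, and one carbon separates that ring nitrogen from the attachment carbon.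

The barriers are told in electronic energy, in the gas phase; a gap is called only where it is larger than 1.0 kcal/mol; for either member a barrier is the height above the reactant at its lowest located minimum; the geometries come from B3LYP-D3(BJ)/def2-SVP for both levels.

At B3LYP-D3(BJ)/def2-SVP the barrier is 55.0 kcal/mol for the (trimethylsilyl)methyl member and 53.1 kcal/mol for the 3-pyridyl member: the two lie 1.9 kcal/mol apart, and the 3-pyridyl member has the lower barrier.

At ωB97M-V/def2-TZVP one finds a barrier of 60.7 kcal/mol for the (trimethylsilyl)methyl member and of 58.9 kcal/mol for the 3-pyridyl member; the 3-pyridyl member's is the lower by 1.8 kcal/mol.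

The barriers move by +5.7 kcal/mol for the (trimethylsilyl)methyl member and by +5.8 kcal/mol for the 3-pyridyl member between B3LYP-D3(BJ)/def2-SVP and ωB97M-V/def2-TZVP; the gap, the 3-pyridyl member's barrier less the (trimethylsilyl)methyl member's, goes from -1.9 kcal/mol to -1.8 kcal/mol: a move of 0.1 kcal/mol.

Over 86 counted pairs, made of 41 reactions of this class, 5.6 kcal/mol is the median size of a barrier's move and 0.1 kcal/mol that of a gap's; eight of ten gaps move by 0.8 kcal/mol or less; of the 29 pairs whose gap is called at B3LYP-D3(BJ)/def2-SVP, the order is kept at ωB97M-V/def2-TZVP by 28, turned round by none and too close to call for 1; the count holds this pair too.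

With a further pair of the class in view, the gap at ωB97M-V/def2-TZVP is estimated as the gap at B3LYP-D3(BJ)/def2-SVP, plus or minus 0.8 kcal/mol in eight cases of ten; a single barrier is another matter: its median move, 5.6 kcal/mol, is at least twice the gap's, 0.1 kcal/mol; the 0.8 kcal/mol comes from the spread of the gaps' moves and holds nothing of the error of either level.

For this pair the gap's move is 0.1 kcal/mol: within the 0.8 kcal/mol of eight in ten; the 3-pyridyl member has the lower barrier at B3LYP-D3(BJ)/def2-SVP and at ωB97M-V/def2-TZVP alike: the order holds.

How often such an estimate holds was counted on some computed cases of the class; for further cases it may hold less often.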